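Note to self: groups first, straight from the drawing. Reaction as drawn: `c1cc(/C=C/C(c2cc(-n3cc([C:5](C)=[CH2:7])nn3)ccc2)=O)cc(OC)c1O.C[C:2](C)C>>n1(-c2cccc(c2)C(/C=C/c2cc(c(cc2)O)OC)=O)cc(nn1)[C:5]([CH2:7][C:2](C)(C)C)C`. C5 carries a methyl group and a triazole ring, and C7 is a bare methylene end. C2 is the central carbon of the tert-butyl radical, with three methyl groups on it. One bond has to form, C7-C2, and C7-C5 drops to a single bond. The product has its radical centre on C5, next to that methyl group and the triazole ring.

The drawing shows an attack of a carbon radical at the methylene carbon of a vinyl arene.

The forecaster reasoned that a new sigma bond replacing a pi bond should make the step clearly exothermic. It expected an early transition state, with the forming bond long and the alkene only slightly stretched. Polar assistance and developing conjugation at C5 should help, and repulsion from the three methyl groups on C2 should keep the barrier from being negligible. The forecaster thought the partners would be bound by contact with the large pi system, and it reasoned that losing part of that contact should add to the barrier. The forecaster judged that the early character and the size of the radical should give a forming bond slightly longer than in carbon radical additions generally.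

So, the saddle point. The optimised transition state has C7-C2 measuring 2.33 Å at the transition state. The forecast of 2.31 Å for C7-C2 proved 0.02 Å too short. The alkene bond shows C7-C5 measuring 1.33 Å in the path's first minimum, C7-C5 at 1.35 Å at the transition state and C7-C5 at 1.49 Å in the path's last minimum.

Energies next. Energies and structures stem from OrbMol v2, a neural network potential. The zero is the partners' complex, in gas-phase electronic energy.

How high is the climb? The calculation finds a barrier of 7.4 kcal/mol. The blind guess of 7.5 kcal/mol for the barrier lay 0.1 kcal/mol too high. The barrier counts from one conformer and arrangement of the partners, and a lower one is not ruled out.

Where does the step finish? It comes with a -24.6 kcal/mol reaction energy between the minima at either end. The potential imitates ωB97M-V with def2-TZVPD.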